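Start with what sits on the reacting carbons. The diene `[CH2:9]=[CH:4][C:3](=[CH2:8])C(F)(F)F` carries a trifluoromethyl group on C3, an inner carbon; its two ends, C8 and C9, are plain methylene groups, and C4 bears only a hydrogen. The alkene `[CH2:1]=[C:6](C)[N+](=O)[O-]` has a methyl group and a nitro group on C6, while C1 is an unsubstituted methylene end. In the product `C[C@@:6]1([N+](=O)[O-])[CH2:1][CH2:9][CH:4]=[C:3](C(F)(F)F)[CH2:8]1` C9-C1 forms and C8-C6 forms, which closes a cyclohexene. C4-C3 rises to a double bond, and C9-C4, C3-C8 and C1-C6 each drop to a single bond. The doubly substituted C6 ends up next to C8, one carbon away from the trifluoromethyl group. At the transition state the reacting atoms form a ring of six atoms, in the endo arrangement.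

How high is the barrier of this step? Which kind of energy is meant, and from which starting point is it counted?

A convention comes before any number: energies are given in electronic energy at ωB97M-V/def2-TZVP//B3LYP-D3(BJ)/def2-SVP in the gas phase, unless something else is named, and a barrier is counted from the separated molecules. With that settled, the calculation finds a barrier in electronic energy above the separated molecules at ωB97M-V/def2-TZVP//B3LYP-D3(BJ)/def2-SVP in the gas phase that comes to 16.8 kcal/mol.

Now the kind of energy, one correction at a time. With the vibrations at rest included, the same saddle point shows a barrier in electronic energy with zero-point energy above the separated molecules at ωB97M-V/def2-TZVP//B3LYP-D3(BJ)/def2-SVP in the gas phase that comes to 18.4 kcal/mol. The thermal terms come next, and going from electronic energy to enthalpy at B3LYP-D3(BJ)/def2-SVP in the gas phase moves the barrier, counted from the separated molecules, by 0.9 kcal/mol, which counts as about the same. Then comes the free energy, where going from electronic energy to free energy (harmonic, 1 atm) at B3LYP-D3(BJ)/def2-SVP in the gas phase raises the barrier, counted from the separated molecules, by 15.3 kcal/mol. The softest vibrations can be handled in a second way, and the computed result is then a barrier in free energy (low modes after Grimme, 1 atm) above the separated molecules at ωB97M-V/def2-TZVP//B3LYP-D3(BJ)/def2-SVP in the gas phase that comes to 32.6 kcal/mol. The standard state is the agreed reference concentration or pressure at which every species is taken to be present when a free energy is quoted. Changing that reference, with the treatment of the soft vibrations kept, leaves a barrier in free energy (low modes after Grimme, 1 M) above the separated molecules at ωB97M-V/def2-TZVP//B3LYP-D3(BJ)/def2-SVP in the gas phase that comes to 30.7 kcal/mol.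

What remains is the starting point of the count. From which other zero can the same saddle point be reckoned? For that second zero the optimised structures yield a barrier in electronic energy above the complex of the two partners at ωB97M-V/def2-TZVP//B3LYP-D3(BJ)/def2-SVP in the gas phase that comes to 19.5 kcal/mol. In free energy the same change of zero leads to a barrier in free energy (low modes after Grimme, 1 atm) above the complex of the two partners at ωB97M-V/def2-TZVP//B3LYP-D3(BJ)/def2-SVP in the gas phase that comes to 22.6 kcal/mol. How far apart do the two zeros lie at the level of the geometries? There, counted from the complex of the two partners the barrier in electronic energy at B3LYP-D3(BJ)/def2-SVP in the gas phase is 4.1 kcal/mol higher than counted from the separated molecules. One caution: in a basis of this size each partner borrows the other's basis functions once the two are close, which lowers the complex and the transition state by a few kcal/mol against the separated molecules (basis-set superposition).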